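`C[S:2]C.CC[S@+:1](C)[CH3:5]`

S2-C5 is the new bond and C5-S1 breaks in `C[S:2]C.CC[S@+:1](C)[CH3:5]>>C[S+:2](C)[CH3:5].CC[S:1]C`. Read the left side atom by atom. S1 carries the positive charge and three carbon groups: an ethyl group, a plain methyl group and the methyl group built on C5. S2 is neutral and carries two methyl groups. Now read the right side. S2 carries three methyl groups and the positive charge, and S1 is neutral with one ethyl group and one methyl group. Count the bonds to carbon: S1 goes from three to two, and S2 goes from two to three. No ring is involved, and the ethyl group and the other methyl groups stay where they are drawn. Put a pencil on C5 and it is the one atom that swaps neighbours. The ethyl group is the one thing that tells the two sulfur atoms apart.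

As drawn, from left to right, this step is a bimolecular transfer of an alkyl group from an onium salt to a sulfide.

For a practical chemist, the three atoms to watch are S1, C5 and S2. Any number needs a common footing. The setting, unless another is named: electronic energy, B3LYP-D3(BJ)/ma-def2-SVP (with p functions on hydrogen), a conductor-like polarizable continuum model of acetonitrile, with a barrier measured from the complex of the two partners; the geometries were optimised in that medium too. Also, by bond order is meant the Wiberg bond order in the IAO basis, by charge the IAO charge.

Look at the two distances around C5. 4% of the way along the stretch of the path in which the bonds change, the electronic energy at B3LYP-D3(BJ)/ma-def2-SVP (with p functions on hydrogen) in a conductor-like polarizable continuum model of acetonitrile lies 6.0 kcal/mol above the complex of the two partners; S2-C5 measures 2.82 Å (bond order 0.06), C5-S1 measures 1.91 Å (0.92).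

Where along that stretch does the top of the climb lie? The transition state lies at 50% of the stretch of the path in which the bonds change.

What do S2-C5 and C5-S1 look like at that top? 50% of the way along the stretch of the path in which the bonds change, the electronic energy at B3LYP-D3(BJ)/ma-def2-SVP (with p functions on hydrogen) in a conductor-like polarizable continuum model of acetonitrile lies 20.8 kcal/mol above the complex of the two partners; S2-C5 measures 2.37 Å (bond order 0.46), C5-S1 measures 2.37 Å (0.46).

Is this transition state early or late? Early or late is judged here by the bond orders: on average the two forming and breaking bonds have come 50% of their way at the transition state (early under 40%, late over 60%), which makes it central; the place on the way, in per cent of the stretch, is a second measure.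

How high is the climb to it? The calculation comes to a barrier of 20.8 kcal/mol at B3LYP-D3(BJ)/ma-def2-SVP (with p functions on hydrogen) in a conductor-like polarizable continuum model of acetonitrile, in electronic energy, above the complex of the two partners. Right beside it stands a barrier of 27.2 kcal/mol at ωB97M-V/def2-TZVP//B3LYP-D3(BJ)/ma-def2-SVP (with p functions on hydrogen) in a conductor-like polarizable continuum model of acetonitrile, in electronic energy, above the complex of the two partners.

Then come back to the same three atoms, S1, C5 and S2, and read the two distances around C5 once more. 74% of the way along the stretch of the path in which the bonds change, the electronic energy at B3LYP-D3(BJ)/ma-def2-SVP (with p functions on hydrogen) in a conductor-like polarizable continuum model of acetonitrile lies 15.6 kcal/mol above the complex of the two partners; S2-C5 measures 2.13 Å (bond order 0.74), C5-S1 measures 2.60 Å (0.19).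

The path goes on beyond the point at 74% of that stretch: the energy there is still 15.3 kcal/mol above the minimum at the product end of the path. The step as a whole carries a reaction energy of 0.3 kcal/mol at B3LYP-D3(BJ)/ma-def2-SVP (with p functions on hydrogen) in a conductor-like polarizable continuum model of acetonitrile, in electronic energy, between the minima at the two ends of the path.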